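`COC(=O)[N-:7]/[N+:1](C)=[N:5]/C.COC(=O)[CH:2]=[CH2:4]>>COC(=O)[N:7]1[N:1](C)[N:5](C)[C@H:2](C(=O)OC)[CH2:4]1`

`C/[N:5]=[N+:1](\C)[N-:7]C(=O)C(F)(F)F.COC(=O)[CH:2]=[CH2:4]>>COC(=O)[C@@H:2]1[N:5](C)[N:1](C)[N:7](C(=O)C(F)(F)F)[CH2:4]1`

Read from left to right, both reactions drawn here are of one class: each is a 1,3-dipolar cycloaddition of an azimine to an alkene.

The single change between the two structures sits on N7: the methoxycarbonyl member has a methoxycarbonyl group there, and the trifluoroacetyl member has a trifluoroacetyl group. The rest of the two drawings is identical, apart from the configuration drawn at C2 in the products, which is arbitrary, as each reaction gives both enantiomers. The azimine is a chain of three nitrogens, N7, N1 and N5. N1, in the middle, carries a methyl group and the formal positive charge. N5 carries a methyl group and is double-bonded to N1. N7 carries the formal negative charge and the acyl group that differs. The alkene in both reactions is methyl acrylate: C2 bears its own methoxycarbonyl group, and C4 is the bare methylene end.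

Two bonds form in each reaction, N5-C2 and N7-C4. N5-N1 drops to a single bond, and C2-C4 drops to a single bond. The changed group stands directly on N7, an atom that gains a bond, and its carbonyl carbon is the atom attached there. Each product is a saturated five-membered ring made of N7, N1, N5, C2 and C4, with both formal charges gone. The ring has methyl groups on N1 and N5, the ester on C2, a methylene at C4, and the varied acyl group on N7.

A barrier means, for both members, the height above the separated molecules; the kind of energy and the medium stay the same throughout: electronic energy, in the gas phase; a gap is called only where it is larger than 1.0 kcal/mol; the geometries come from B3LYP-D3(BJ)/def2-SVP for both levels.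

At M06-2X/def2-TZVP the barrier is 2.6 kcal/mol for the methoxycarbonyl member and 5.9 kcal/mol for the trifluoroacetyl member: the methoxycarbonyl member has the lower barrier, by 3.3 kcal/mol.

The methoxycarbonyl member's barrier stands at 2.6 kcal/mol and the trifluoroacetyl member's at 5.6 kcal/mol at ωB97M-V/def2-TZVP, a gap of 3.0 kcal/mol with the methoxycarbonyl member as the lower.

Between M06-2X/def2-TZVP and ωB97M-V/def2-TZVP the two barriers move by 0.0 kcal/mol (the methoxycarbonyl member) and -0.3 kcal/mol (the trifluoroacetyl member); with its sign, as the trifluoroacetyl member's barrier less the methoxycarbonyl member's, the gap reads +3.3 kcal/mol and then +3.0 kcal/mol: a move of 0.3 kcal/mol.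

With 210 pairs of 168 reactions of this class counted, by size, the median move is 0.5 kcal/mol for a barrier and 0.2 kcal/mol for a gap, and eight gaps of ten move by 0.5 kcal/mol or less; of the 139 pairs whose gap is called at M06-2X/def2-TZVP, the order at ωB97M-V/def2-TZVP is the same in 128, the reverse in none and too close to call in 11; this pair is one of those counted.

Turning to a further pair of the class, the gap at M06-2X/def2-TZVP carries over to ωB97M-V/def2-TZVP as it is, within 0.5 kcal/mol in eight cases of ten; a single barrier is another matter: its median move, 0.5 kcal/mol, is at least twice the gap's, 0.2 kcal/mol; the 0.5 kcal/mol comes from the spread of the gaps' moves and says nothing of the error of either level.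

The gap of this pair moves by 0.3 kcal/mol, which lies within the 0.5 kcal/mol that covers eight cases of ten; the methoxycarbonyl member has the lower barrier at M06-2X/def2-TZVP and at ωB97M-V/def2-TZVP alike: the order holds.

How often such an estimate holds was counted on some computed cases of the class; for further cases it may hold less often.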